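Start with what the drawings allow, and nothing beyond them. In `CC(C)/[CH:3]=[S+:9]/[O-:4]` the carbon C3 carries an isopropyl group and one hydrogen and is double-bonded to S9. S9 also carries O4, and the two bear a formal positive and a formal negative charge. In `c1coc([C:1]#[CH:2])n1` the triple bond runs between C1 and C2: C1 bears the oxazole ring, while C2 bears only a hydrogen. C3 and O4 are the ends of a three-atom unit, C1 and C2 are the ends of the triple bond, so joining end to end closes a ring of five atoms.

What has to be known is which end goes to which, and the drawings leave two pairings open. On the substituted carbon at carbon path, `CC(C)/[CH:3]=[S+:9]/[O-:4].c1coc([C:1]#[CH:2])n1>>CC(C)[C@@H:3]1[S:9][O:4][CH:2]=[C:1]1c1ncco1`, C3-C1 forms and O4-C2 forms, and the carbon with the isopropyl group comes to sit next to the carbon with the oxazole ring. On the substituted carbon at oxygen path, `CC(C)/[CH:3]=[S+:9]/[O-:4].c1coc([C:1]#[CH:2])n1>>CC(C)[C@H:3]1[S:9][O:4][C:1](c2ncco2)=[CH:2]1`, C3-C2 forms and O4-C1 forms, and O4 lands on the ring-bearing carbon. Two bonds form on each path, one to C3 and one to O4. On both, C3-S9 drops to a single bond and C1-C2 drops to a double bond.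

What could be guessed from the structures alone? The forecaster reasoned that C3 would be the better nucleophilic end of its molecule. It reasoned that the oxazole ring would pull electron density out of the triple bond and leave C2 as the electrophilic end. That pairing should join C3 to C2, with O4 closing onto C1. The forecaster argued that the isopropyl group and the oxazole ring would be forced towards each other on the substituted carbon at carbon path. The forecaster expected that the substituted carbon at oxygen path would have the lower barrier, and that a clear gap would separate the two barriers.

Unless something else is named, an energy here is an electronic energy at ωB97M-V/def2-TZVP on geometries from B3LYP-D3(BJ)/def2-SVP in the gas phase, and a barrier is counted from the separated molecules. The blind forecast that the substituted carbon at oxygen path would have the lower barrier does not hold: the barrier in electronic energy above the separated molecules at ωB97M-V/def2-TZVP//B3LYP-D3(BJ)/def2-SVP in the gas phase on the substituted carbon at carbon path, 18.2 kcal/mol, is lower than that on the substituted carbon at oxygen path, 20.8 kcal/mol. The gap itself: the blind forecast of 2.5 kcal/mol for the gap by which the substituted carbon at oxygen path would lie below the other, both barriers taken in electronic energy above the separated molecules at ωB97M-V/def2-TZVP//B3LYP-D3(BJ)/def2-SVP in the gas phase, came out 5.1 kcal/mol too large.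

Two barriers alone leave open what each saddle point looks like, and that needs checking before anything else is said about them. One convention for what comes next: by bond order is meant the Wiberg bond order in the IAO basis, by charge the IAO charge, at B3LYP-D3(BJ)/def2-SVP. How far has the reaction come at the top of each path? The transition state is early in both paths. And how do the two new bonds compare in length? One saddle point shows C3-C1 at 2.41 Å and O4-C2 at 1.98 Å at the transition state of the substituted carbon at carbon path. The other shows C3-C2 at 2.06 Å and O4-C1 at 2.53 Å at the transition state of the substituted carbon at oxygen path. Does one new bond run ahead on that second path? C3-C2 is further along than O4-C1 at the transition state of the substituted carbon at oxygen path.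

Now the energies can be set side by side. Put as a single figure, the barrier in electronic energy above the separated molecules at ωB97M-V/def2-TZVP//B3LYP-D3(BJ)/def2-SVP in the gas phase of the substituted carbon at carbon path lies 2.6 kcal/mol below that of the substituted carbon at oxygen path. The substituted carbon at carbon path is favoured over the substituted carbon at oxygen path, of the paths computed. How much hangs on the method? For the level of the geometries, the barrier in electronic energy above the separated molecules at B3LYP-D3(BJ)/def2-SVP in the gas phase on the substituted carbon at oxygen path, 9.3 kcal/mol, is higher than that on the substituted carbon at carbon path, 6.7 kcal/mol. And what of the products at the far end of each path? The reaction energy in electronic energy between the separate, relaxed molecules of the two sides at ωB97M-V/def2-TZVP//B3LYP-D3(BJ)/def2-SVP in the gas phase on the substituted carbon at oxygen path, -55.7 kcal/mol, is higher than that on the substituted carbon at carbon path, -59.9 kcal/mol.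

That leaves the charges at the saddle points, atom by atom. What of C3, one end of the three-atom unit? One saddle point has C3 with a charge of -0.25 e at the transition state of the substituted carbon at carbon path, and the other has C3 with a charge of -0.27 e at the transition state of the substituted carbon at oxygen path. The remaining question concerns O4, the other end of that unit. The charge on O4 at the transition state of the substituted carbon at oxygen path, -0.73 e, is more negative than that at the transition state of the substituted carbon at carbon path, -0.67 e. Does the charge on O4 go along with the barrier here?

In this pair the lower barrier in electronic energy above the separated molecules at ωB97M-V/def2-TZVP//B3LYP-D3(BJ)/def2-SVP in the gas phase goes with the less negative charge on O4 at the transition state.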